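Look at the two molecules with me before any energy comes up. The first is `N#C[c:3]1[cH:5][cH:4]o[cH:6]1`, a five-membered ring with one oxygen atom. What sits on its carbons? C3 carries the cyano group; C4 and C6 each stand next to the ring oxygen and each bear a hydrogen; C5 lies between C3 and C4. The second molecule is `N/C(=[O+]\[B-](F)(F)F)[CH:7]=[CH2:2]`. Here C2 is a methylene end, and C7 carries the amide carbon, whose oxygen is bound to the boron trifluoride unit, with a formal positive charge drawn on oxygen and a negative one on boron.

Now compare with the product, `N#C[C:3]1=[CH:5][C@H:4]2O[C@@H:6]1[C@H:7](/C(N)=[O+]/[B-](F)(F)F)[CH2:2]2`. Which bonds are new? C4-C2 forms and C6-C7 forms. Within the old ring, C5-C3 rises to a double bond, while C4-C5 drops to a single bond and C3-C6 drops to a single bond. In the other partner, C2-C7 drops to a single bond. You can also read where the substituents end up: C6, one end of a new bond, is the neighbour of the cyano-bearing C3, and its partner C7 is the carbon with the complexed amide group. At the saddle point the reacting atoms form a ring of six atoms, and the arrangement found there is exo, with the amide carbonyl group s-cis to the reacting C2-C7 double bond and with boron anti.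

The saddle point and the minima on both sides were optimised once, at B3LYP-D3(BJ)/def2-SVP; every other level is a single point on those structures. That leaves you with three questions. How high is the barrier at the geometry's own level? What do the other levels make of it? And how does each differ from the first?

A convention before any figure: unless something else is named, an energy here is an electronic energy at B3LYP-D3(BJ)/def2-SVP in the gas phase, and a barrier is counted from the separated molecules. Taking the levels one after another, with the saddle point and the minima on both sides kept as optimised at B3LYP-D3(BJ)/def2-SVP, the barrier in electronic energy above the separated molecules in the gas phase comes to 11.4 kcal/mol at B3LYP-D3(BJ)/def2-SVP, 10.5 kcal/mol at B3LYP-D3(BJ)/6-31G(d), 7.7 kcal/mol at PBE0-D3(BJ)/def2-SVP, 11.3 kcal/mol at PBE0-D3(BJ)/def2-TZVP, 16.4 kcal/mol at ωB97M-V/def2-TZVP and 15.9 kcal/mol at ωB97X-D/6-311+G(d,p).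

What about the energy of the reaction itself? The geometry's own level yields a reaction energy in electronic energy between the separate, relaxed molecules of the two sides at B3LYP-D3(BJ)/def2-SVP in the gas phase that comes to -12.1 kcal/mol. With the other small basis set you get a reaction energy in electronic energy between the separate, relaxed molecules of the two sides at B3LYP-D3(BJ)/6-31G(d)//B3LYP-D3(BJ)/def2-SVP in the gas phase that comes to -14.5 kcal/mol. Next in line stands a reaction energy in electronic energy between the separate, relaxed molecules of the two sides at PBE0-D3(BJ)/def2-SVP//B3LYP-D3(BJ)/def2-SVP in the gas phase that comes to -21.1 kcal/mol, and beside it a reaction energy in electronic energy between the separate, relaxed molecules of the two sides at PBE0-D3(BJ)/def2-TZVP//B3LYP-D3(BJ)/def2-SVP in the gas phase that comes to -17.4 kcal/mol. The remaining pair of levels deliver a reaction energy in electronic energy between the separate, relaxed molecules of the two sides at ωB97M-V/def2-TZVP//B3LYP-D3(BJ)/def2-SVP in the gas phase that comes to -15.3 kcal/mol and a reaction energy in electronic energy between the separate, relaxed molecules of the two sides at ωB97X-D/6-311+G(d,p)//B3LYP-D3(BJ)/def2-SVP in the gas phase that comes to -15.7 kcal/mol.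

Now the shifts of the barrier, in the same order. In electronic energy in the gas phase, the change from B3LYP-D3(BJ)/def2-SVP to B3LYP-D3(BJ)/6-31G(d)//B3LYP-D3(BJ)/def2-SVP moves the barrier, counted from the separated molecules, by 0.9 kcal/mol, which counts as about the same. In electronic energy in the gas phase, the change from B3LYP-D3(BJ)/def2-SVP to PBE0-D3(BJ)/def2-SVP//B3LYP-D3(BJ)/def2-SVP lowers the barrier, counted from the separated molecules, by 3.7 kcal/mol. In electronic energy in the gas phase, the change from B3LYP-D3(BJ)/def2-SVP to PBE0-D3(BJ)/def2-TZVP//B3LYP-D3(BJ)/def2-SVP moves the barrier, counted from the separated molecules, by 0.1 kcal/mol, which counts as about the same. In electronic energy in the gas phase, the change from B3LYP-D3(BJ)/def2-SVP to ωB97M-V/def2-TZVP//B3LYP-D3(BJ)/def2-SVP raises the barrier, counted from the separated molecules, by 5.0 kcal/mol. In electronic energy in the gas phase, the change from B3LYP-D3(BJ)/def2-SVP to ωB97X-D/6-311+G(d,p)//B3LYP-D3(BJ)/def2-SVP raises the barrier, counted from the separated molecules, by 4.5 kcal/mol.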